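What does the barrier of this step come to in two kinds of calculation, and what can I carry from that to a next step of its kind?

Start with the groups that sit on and next to the reacting atoms in the reaction as drawn: `F[C:5](=[CH2:7])[CH:8]=[O:9].C1C[CH:2]=[CH:4]O1>>F[C:5]1=[CH:8][O:9][C@@H:2]2CCO[C@@H:4]2[CH2:7]1`. The step drawn here, read from left to right, is a hetero-Diels-Alder reaction of a heterodiene with an alkene.

One molecule, `[CH2:7]=[C:5](F)[CH:8]=[O:9]`, is a chain of three carbons. C8 is the carbon of an aldehyde group, with one hydrogen and a double bond to O9. Next to it stands C5, which bears a fluorine atom and is joined by a double bond to C7, a methylene end. The four atoms O9, C8, C5 and C7 make up the heterodiene, with the fluorine on one of its inner atoms and a hydrogen on the other.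

The other molecule, `[CH:2]1=[CH:4]OCC1`, is a ring of five atoms, one oxygen and four carbons. Its double bond joins C2 and C4, and each of these two carbons bears one hydrogen. C2 is bonded to a ring methylene group, C4 to the ring oxygen. This is the alkene.

The reaction pairs the ends of the heterodiene with the ends of the alkene. Two bonds form: C7-C4 and O9-C2. In the same step C7-C5 drops to a single bond, C8-O9 drops to a single bond, and C4-C2 drops to a single bond. C5-C8, single as drawn in the heterodiene, rises to a double bond.

The product, `F[C:5]1=[CH:8][O:9][C@@H:2]2CCO[C@@H:4]2[CH2:7]1`, has a new six-membered ring, fused to the old five-membered ring along C4-C2. The fluorine now sits on a ring double bond, C2 bears a new oxygen partner, and C4 bears an oxygen and a new carbon partner.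

Geometries from B3LYP-D3(BJ)/def2-SVP; on them electronic energies in the gas phase, barriers from the separated molecules. The path computed for this step runs through the endo saddle point. This step's barrier is 19.8 kcal/mol at B3LYP-D3(BJ)/def2-SVP and 23.7 kcal/mol at B3LYP-D3(BJ)/def2-TZVP: it moves by +3.9 kcal/mol. Its class, 153 steps computed alike, has a median of +3.8 kcal/mol for that change, with eight of ten from +3.0 kcal/mol to +4.5 kcal/mol: this step lies inside that span. Add the class's median to a barrier at B3LYP-D3(BJ)/def2-SVP: in eight of ten or more of these steps the sum lay within 0.8 kcal/mol of the barrier at B3LYP-D3(BJ)/def2-TZVP; on a next step of the class allow for as much. Tried on this step: 23.6 kcal/mol expected, 23.7 kcal/mol found at B3LYP-D3(BJ)/def2-TZVP: off by 0.1 kcal/mol, inside the allowance.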